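Start with the bonds that have to be made and broken, named by their atom labels, and read them off this reaction: `CC[CH:3]=[C:1]=O.CC(Cl)=[C:2]=[O:5]>>CC[C@H:3]1[C:1](=O)[O:5]/[C:2]1=C(\C)Cl`. The step drawn here, read from left to right, is a [2+2] cycloaddition of two ketenes to a 4-alkylidene beta-lactone (the diketene type).

Which bonds have to be made? Two: C3-C2 forms, and C1-O5 forms. And which have to be broken? Compare the drawn structures and you find no bond broken outright. What you find are two double bonds that end as single bonds: C3-C1 drops to a single bond, and C2-O5 drops to a single bond.

What is each molecule? On the left you have ethylketene, a chain of two cumulated double bonds: C3 is double-bonded to C1, and C1 is double-bonded to an oxygen atom that carries no label. C3 bears an ethyl group and one hydrogen. The other molecule is methylchloroketene. Its central carbon is C2, double-bonded to O5 on one side and, on the other, to an unlabelled carbon that bears a methyl group and a chlorine atom.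

Which atoms of each ketene react? Ethylketene reacts through C3 and C1, the two carbons of its carbon-carbon double bond. Methylchloroketene reacts through C2 and O5, the two atoms of its carbon-oxygen double bond. Its carbon-carbon double bond stands on both sides of the arrow.

What is new in the product? A four-membered ring of C3, C1, O5 and C2. C1 now bears O5 beside its unlabelled oxygen, which makes an ester group in the ring. C2 now bears O5 and C3, and C3 now bears C2 beside its ethyl group and hydrogen.

The geometries come from B3LYP-D3(BJ)/def2-SVP; the barriers, electronic energies in the gas phase, count from the separated molecules. This step's barrier is 18.0 kcal/mol at B3LYP/def2-SVP and 11.4 kcal/mol at B3LYP-D3(BJ)/def2-SVP: it moves by -6.6 kcal/mol. For that change the class's median is -6.1 kcal/mol over 266 steps computed alike; eight of ten lie between -7.6 kcal/mol and -4.8 kcal/mol; this step lies inside that span. In eight of ten or more of these steps the class's median, added to the barrier at B3LYP/def2-SVP, gave the barrier at B3LYP-D3(BJ)/def2-SVP to within 1.5 kcal/mol: on a next step of the class computed alike allow for that much. On this step itself 18.0 kcal/mol with the median added gives 11.9 kcal/mol, 0.5 kcal/mol from the 11.4 kcal/mol at B3LYP-D3(BJ)/def2-SVP: within that allowance.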